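`CCOC(=O)[CH2:2][C:3](C)(C)[Se@:9](C)=[O:6]`

With H2-O6 to be made and H2-C2 and C3-Se9 to be broken in `CCOC(=O)[CH2:2][C:3](C)(C)[Se@:9](C)=[O:6]>>CCOC(=O)[CH:2]=[C:3](C)C.C[Se:9][OH:6]`, what do the structures show at the reacting atoms, and what barrier does the step have? As drawn, from left to right, this step is a selenoxide syn elimination. The step turns one molecule into two. The reactant `CCOC(=O)[CH2:2][C:3](C)(C)[Se@:9](C)=[O:6]` is an ethyl ester. Its carbonyl carbon is attached to C2, a methylene carbon that bears H2 and a second hydrogen. C2 is bonded to C3, a quaternary carbon that bears two methyl groups and Se9. Se9 carries a methyl group and O6, which is drawn with a double bond to selenium, and Se9 is drawn as a stereocentre. C2-C3 rises to a double bond in the alkene `CCOC(=O)[CH:2]=[C:3](C)C`, where C2 now bears the ester group and one hydrogen, and C3 bears the two methyl groups. In `C[Se:9][OH:6]`, O6 bears the former H2 and is joined to Se9 by a single bond, and Se9 now has only the methyl group and O6 as its neighbours. On geometries from B3LYP-D3(BJ)/def2-SVP throughout: electronic energies in the gas phase, with barriers from the reactant at its lowest located minimum. From B3LYP/def2-SVP to B3LYP-D3(BJ)/def2-SVP this step's barrier goes from 11.8 kcal/mol to 13.8 kcal/mol: by +2.0 kcal/mol. Computed alike, 151 steps of its class show a median move of +0.8 kcal/mol; eight of ten moves range from +0.1 kcal/mol to +1.9 kcal/mol: this step lies over the upper end of that span. The class moves by +0.8 kcal/mol in the median, by less than its allowance; on a single step the median may help or not; the B3LYP-D3(BJ)/def2-SVP barrier of a next step computed alike is estimated from its B3LYP/def2-SVP barrier by adding the class's median, and 1.1 kcal/mol is the allowance: among the steps counted the allowance covered eight of ten or more. Left as it stands, this step's 11.8 kcal/mol at B3LYP/def2-SVP lies 2.0 kcal/mol from its barrier at B3LYP-D3(BJ)/def2-SVP; the sum with the median is 12.6 kcal/mol, 1.2 kcal/mol the distance left: outside the allowance. This step is one of the 151 steps counted.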